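Methoxy member: `C/[N+:3]([CH2-:5])=[CH:1]/C.CO[CH:8]=[CH2:7]>>CO[C@@H:8]1[C@H:1](C)[N:3](C)[CH2:5][CH2:7]1`

Trifluoromethyl member: `C/[N+:3]([CH2-:5])=[CH:1]/C.FC(F)(F)[CH:8]=[CH2:7]>>C[N:3]1[CH2:5][CH2:7][C@H:8](C(F)(F)F)[C@@H:1]1C`

One class holds both reactions shown: taken from left to right as drawn, either one is a 1,3-dipolar cycloaddition of an azomethine ylide to an alkene.

Same in both: the left-hand side has the azomethine ylide, one molecule with a positive charge on N3, a negative charge on the methylene end C5, and a double bond from N3 to C1. Its partner is an alkene, with C7 as a bare methylene end and C8 carrying the group. Right-hand side, in each case: one molecule, a saturated five-membered ring of N3, C5, C7, C8 and C1, with the formal charges gone. Two new bonds: C1-C8 forms and C5-C7 forms. C1-N3 drops to a single bond and C8-C7 drops to a single bond, so the two double bonds of the left-hand side are gone; no link between atoms is lost outright. The one changed group: the methoxy member has a methoxy group, bound through its oxygen, and the trifluoromethyl member has a trifluoromethyl group, bound through its carbon. It sits on C8 on both sides, directly on an atom whose bonds change: on the left an alkene carbon, on the right a ring carbon bonded to C1 and C7.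

At neither level is a structure relaxed again: reactants and products stand as optimised at B3LYP-D3(BJ)/def2-SVP; a reaction energy is, for both members, the difference between the separate, relaxed molecules of the two sides, left-hand side subtracted from right-hand side; gas phase and electronic energy are common to the four reaction energies; which member has the lower, that is the more negative, reaction energy is said only for differences above 1.0 kcal/mol.

At B3LYP/def2-SVP, -56.0 kcal/mol is computed as the reaction energy of the methoxy member, -62.9 kcal/mol as that of the trifluoromethyl member: a difference of 6.9 kcal/mol, and the trifluoromethyl member lies lower.

For the reaction energy at B3LYP-D3(BJ)/def2-SVP the calculation returns -62.3 kcal/mol for the methoxy member and -70.1 kcal/mol for the trifluoromethyl member; the two differ by 7.8 kcal/mol, with the trifluoromethyl member the lower.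

On paper, the trifluoromethyl member's reaction forwards and the methoxy member's backwards add up to an exchange, whose energy is the trifluoromethyl member's reaction energy less the methoxy member's.

As the level changes, the methoxy member's reaction energy shifts by -6.3 kcal/mol, the trifluoromethyl member's by -7.2 kcal/mol; that takes the difference from -6.9 kcal/mol to -7.8 kcal/mol: a change of 0.9 kcal/mol.

For this class the count runs over 381 pairs, which draw on 354 reactions: one reaction energy shifts by 7.8 kcal/mol and a pair's difference by 0.7 kcal/mol (median sizes); in eight pairs out of ten the difference changes by 1.3 kcal/mol at most; a lower member is named at B3LYP/def2-SVP in 302 pairs; at B3LYP-D3(BJ)/def2-SVP that member stays lower in 269, gives way in 2, and the call is too close in 31; this pair was itself counted.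

For one more pair from the class, estimate the difference at B3LYP-D3(BJ)/def2-SVP by the one at B3LYP/def2-SVP; eight times out of ten the two lie within 1.3 kcal/mol; in 269 of the 302 ranked pairs the lower member stays the same; the 0.7 kcal/mol of a difference compares with 7.8 kcal/mol for a reaction energy on its own: at least double; agreement between the two settings is counted; the accuracy of either level is a separate matter.

This pair: a change of 0.9 kcal/mol in the difference, within the 1.3 kcal/mol that covers eight pairs in ten; the trifluoromethyl member stays the lower member, at B3LYP/def2-SVP and at B3LYP-D3(BJ)/def2-SVP.

How often such an estimate holds was counted on some computed cases of the class; for further cases it may hold less often.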